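`C[C:8]#[N+:1][N-:6]/[C:9](C)=[C:10](/C1OCCO1)[CH3:3]`

The bond to be made is H3-C8 and the bond to be broken is H3-C3 in the reaction `C[C:8]#[N+:1][N-:6]/[C:9](C)=[C:10](/C1OCCO1)[CH3:3]>>C/[CH:8]=[N:1]/[N:6]=[C:9](/C)[C:10](C1OCCO1)=[CH2:3]`. As drawn, from left to right, this step is a [1,6] shift of hydrogen from a methyl group, cis to the dipole on the far carbon of the vinyl group, to the nitrile carbon of an N-vinyl nitrile imine, giving an azine. This shift is one of two rival steps of this nitrile imine, and this calculation does not show it to beat the other, ring closure to a 4H-pyrazole. In the reactant, C8 carries a methyl group and a triple bond to N1, which bears the formal positive charge; N6 bears the formal negative charge and is joined to C9. C9 carries a second methyl group and a double bond to C10, and C10 carries C3, a methyl carbon, and a five-membered dioxolane ring, attached through the ring carbon between its two oxygens. H3 is one of the three hydrogens on C3. It leaves that carbon and passes to C8, at the far end of the six-atom chain C3, C10, C9, N6, N1, C8. The product carries no formal charges. N1-C8 is a double bond there, with H3 and the methyl group on C8. C9-N6 rises to a double bond, C10-C9 drops to a single bond, and C3-C10 rises to a double bond, with C3 as a methylene end. The zero of every barrier is the reactant at its lowest located minimum; barriers are told in electronic energy, at B3LYP-D3(BJ)/def2-SVP; every structure stays as optimised in the gas phase; a solvent model changes the energy alone. The barrier of this step is 21.9 kcal/mol in the gas phase, 21.5 kcal/mol in a conductor-like polarizable continuum model of toluene; that makes a shift of -0.4 kcal/mol. Across the 99 steps counted in this class, the shift of the barrier has -0.3 kcal/mol as its median and -0.5 kcal/mol to -0.1 kcal/mol as the span of eight in ten; this step is one of the counted; it lies within that span. With a further step of the class in view, its barrier in the gas phase less 0.3 kcal/mol stands for the one in the conductor-like model of toluene, plus or minus 0.2 kcal/mol, the span's greatest distance from the median; the margin tells how well the one medium's barrier can stand in for the other's, nothing on the continuum model's accuracy; more than half of the median shift is margin here (0.2 kcal/mol of 0.3 kcal/mol): the direction carries to a further step, the size much less so. Taking this step as the case, 21.9 kcal/mol less 0.3 kcal/mol is 21.6 kcal/mol, and the calculation in the conductor-like model of toluene has 21.5 kcal/mol, a distance of 0.1 kcal/mol, inside the margin; had nothing been taken off, 0.4 kcal/mol would lie between the two.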